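Taking the step `C[Si](C)(C)[C:2](=[CH2:6])[CH2:3][O:4][C:1](C)=[S:8]>>C[Si](C)(C)[C:2]([CH2:6][S:8][C:1](C)=[O:4])=[CH2:3]`, which bonds change and between which atoms, what stands on each side, and what does the calculation say of this step and of a further one of its class?

As drawn, from left to right, this step is a [3,3] rearrangement of an O-allylic thiono compound to the S-allylic thiolo compound, drawn as one step.

S8-C6 has to be made and O4-C3 has to be broken. The reactant on the left is the thiono compound: C1 carries a methyl group, a double bond to S8 and a single bond to O4. O4 is joined to the carbon C3, C3 to C2, and C2 by a double bond to the terminal carbon C6. On the right stands the thiolo compound, in which S8 links C1 to C6, and C3 is the terminal carbon of the alkene. C1-O4 rises to a double bond and S8-C1 drops to a single bond. C3-C2 rises to a double bond and C2-C6 drops to a single bond. On both sides C2 bears a trimethylsilyl group through its silicon atom. C3 and C6, the two carbons where a bond is broken or made, each carry two hydrogens and no further group.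

Reaction energies are differences between the reactant and the product, each at its lowest located minimum; all energies are electronic energies in the gas phase; both levels are run on one set of geometries, from B3LYP-D3(BJ)/def2-SVP.

The reaction energy of this step is -11.2 kcal/mol at M06-2X/def2-TZVP, -12.4 kcal/mol at ωB97M-V/def2-TZVP; that is a shift of -1.2 kcal/mol.

For this class (344 counted steps), the shift has a median of -1.4 kcal/mol, eight of ten from -1.8 kcal/mol to -1.1 kcal/mol; this step, one of those counted, lies inside that span.

On a further step of the class, the estimate of the reaction energy at ωB97M-V/def2-TZVP is the value at M06-2X/def2-TZVP less 1.4 kcal/mol; the margin is 0.4 kcal/mol (how far the span above reaches from its median); the margin tells how well the one level can stand in for the other in this class, not how accurate either is.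

For this step the rule yields -11.2 kcal/mol less 1.4 kcal/mol, that is -12.6 kcal/mol; at ωB97M-V/def2-TZVP the calculation gives -12.4 kcal/mol, a gap of 0.2 kcal/mol, inside the margin.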